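Which ring of atoms do the bonds change in when the two partners of `[CH2:1]=[S+:5][O-:6].CCC(=O)/[CH:9]=[CH:8]\C>>CCC(=O)[C@@H:9]1[CH2:1][S:5][O:6][C@@H:8]1C` meet? At the transition state the reacting atoms form a ring of five atoms: C1, S5 and O6 from `C=[S+][O-]`, C9 and C8 from `C/C=C\C(=O)CC`. The calculation has this transition state endo, with the ketone's carbonyl group s-cis to the C9-C8 double bond.

What does each partner bring to that ring? The three-atom partner is a short chain: the methylene carbon C1 is doubly bonded to S5, which bears a formal positive charge, and S5 is singly bonded to O6, which bears a formal negative charge. The two ends of this chain are C1 and O6. The ketone brings a carbon-carbon double bond between C9 and C8. C9 carries the propanoyl group and C8 carries the methyl group. As drawn, these two groups lie on the same side of the double bond.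

Which end goes to which carbon? The product settles it: C1 is bonded to C9, and O6 is bonded to C8. Read around the product ring, the atoms run C9, C1, S5, O6, C8 and back to C9, a saturated five-membered ring with sulfur and oxygen as neighbours.

What happens to the bonds? C1-C9 forms and O6-C8 forms, both in the same step. C1-S5 drops to a single bond, and C9-C8 drops to a single bond. S5-O6 is drawn single on both sides of the arrow. The formal charges on S5 and O6 are gone in the product, where sulfur is bonded to C1 and O6 alone. The propanoyl group stands on the new ring at C9, the methyl group stands on it at C8, and the carbonyl double bond lies outside the change.

No structure was relaxed in a solvent: each number there rests on single points at the gas-phase geometries and is set against the gas phase; energies are electronic, at B3LYP-D3(BJ)/def2-SVP, the barrier counted from the complex of the two partners; 0.5 kcal/mol or less counts as about the same. The calculation gives this step a barrier of 13.6 kcal/mol in the gas phase.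

Acetonitrile raises the barrier by 0.2 kcal/mol in the conductor-like model and lowers it by 0.5 kcal/mol in SMD: both count as about the same as in the gas phase. Toluene raises the barrier by 0.1 kcal/mol in the conductor-like model and lowers it by 0.4 kcal/mol in SMD: both count as about the same as in the gas phase. Acetonitrile and toluene leave the barrier about where the other does, 0.1 kcal/mol apart, both in the conductor-like model.

By charge is meant the IAO charge. The labelled atoms are C1, S5 and O6 of the three-atom partner and C9 and C8 of the ketone's double bond; at them C1-C9 and O6-C8 form, and C1-S5 and C9-C8 drop to single bonds. Signs aside, the labelled atoms bear 0.49 e less charge at the transition state than at the reactant end of the path. In every 100 steps computed alike whose labelled atoms bear over 0.10 e less charge, signs aside, at the transition state, acetonitrile in the conductor-like model lowers the barrier in 30, raises it in 35 and leaves it about the same in 35: this step belongs to the 35 with about the same barrier; in SMD acetonitrile leaves this step's barrier about the same. The def2-SVP basis is too small for the bonds of oxidised sulfur. B3LYP-D3(BJ)/def2-SVP puts this step's gas-phase barrier too low: on the same geometries ωB97M-V/def2-TZVP gives 21.0 kcal/mol.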